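In the reaction as drawn, `Cl[C:1]#[N+:8][N-:6]c1ccccc1.Fc1c(F)c(F)c([C:9]#[CH:5])c(F)c1F>>Fc1c(F)c(F)c(-[c:9]2[n:6](-c3ccccc3)[n:8][c:1](Cl)[cH:5]2)c(F)c1F`, a chlorine atom sits on C1 and a phenyl group on N6, the two ends of an open three-atom chain whose middle atom is N8. In this first molecule, C1 is triply bonded to N8, which carries a formal positive charge, while N6, singly bonded to N8, carries a formal negative charge. The second molecule is pentafluorophenylacetylene. Its triple bond joins C9, which bears the pentafluorophenyl ring, to C5, which bears a single hydrogen. The two ring carbons flanking the point of attachment to C9 each carry a fluorine atom. The two molecules join at both ends of the chain: C1-C5 forms as a new bond between the chlorine-bearing carbon and the hydrogen-bearing alkyne carbon, and N6-C9 forms as a new bond between the phenyl-bearing nitrogen and the aryl-bearing alkyne carbon. C1-N8 and C5-C9, each triple as drawn, drop to bonds within a new ring. That ring of five atoms, C1, C5, C9, N6 and N8, is what is new in the product, where C1 bears the chlorine, C5 the hydrogen, C9 the pentafluorophenyl ring and N6 the phenyl group.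

We have computed 31 reactions of this reaction's class ourselves and counted them into a card (a summary in numbers, counted over reactions of one class); as drawn, each of them is a 1,3-dipolar cycloaddition of a nitrile imine to an alkyne; they all pair a nitrile imine with a terminal alkyne; the card takes, of each reaction, the path that bonds the substituted carbon of the alkyne to the nitrogen end of the dipole; their size: 17 to 23 non-hydrogen atoms in all. Measured from the separated molecules, every barrier here is an electronic energy at ωB97M-V/def2-TZVP//B3LYP-D3(BJ)/def2-SVP in the gas phase. From 1.7 kcal/mol to 7.0 kcal/mol run the middle eight tenths of the card's barriers; the median of all is 3.2 kcal/mol. Tried on its own members, each left out in turn, the median of the others misses the calculated barrier by 2.1 kcal/mol on the mean; 55% of these estimates lie within two kcal/mol. Left out in its turn, this reaction is given 3.5 kcal/mol. Computed for this reaction itself, the barrier is 1.2 kcal/mol. Among the card's barriers this one lies under the lower end of the span that holds eight of ten. At 2.3 kcal/mol too high, the estimate's miss is about as large as the card's mean error of 2.1 kcal/mol. At the saddle point, for C1-C5 eight of ten of the card's reactions have 2.26 Å to 2.34 Å, the card estimates 2.30 Å, and the calculation gives 2.27 Å; for N6-C9 eight of ten of the card's reactions have 2.55 Å to 2.81 Å, the card estimates 2.67 Å, and the calculation gives 2.85 Å.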